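`[CH:8]#[N+:9][CH2-:7].C/[CH:1]=[CH:6]/Sc1ccccc1>>C[C@@H:1]1[CH:8]=[N:9][CH2:7][C@H:6]1Sc1ccccc1`

`[CH:8]#[N+:9][CH2-:7].C/[CH:1]=[CH:6]/C>>C[C@@H:1]1[CH:8]=[N:9][CH2:7][C@H:6]1C`

Read from left to right, both reactions drawn here are of one class: each is a 1,3-dipolar cycloaddition of a nitrile ylide to an alkene.

Both reactions start from the same three-atom partner, the nitrile ylide `[CH:8]#[N+:9][CH2-:7]`, and in both the alkene carbon C1 carries a methyl group. In the ylide, the terminal carbon C8 is triply bonded to N9, which bears a formal positive charge, and N9 is singly bonded to the methylene carbon C7, which bears a formal negative charge. The alkene of the phenylthio member is `C/[CH:1]=[CH:6]/Sc1ccccc1`, with the sulfur of the phenylthio group bonded directly to C6. The alkene of the methyl member is `C/[CH:1]=[CH:6]/C`, with a methyl group on C6. This group is the one change between the two members, and it sits directly on a reacting atom, one that receives a new bond. In both reactions, C8-C1 forms, C7-C6 forms, and C1-C6 drops to a single bond. No bond is drawn as breaking. The carbon-nitrogen triple bond of the ylide appears as a double bond in the product. Each product is a five-membered ring made up of C1, C8, N9, C7 and C6, with the methyl group still on C1 and the varied group still on C6.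

Both kinds of energy rest on the geometries computed at B3LYP-D3(BJ)/def2-SVP, and the harmonic frequencies are computed there too; the two barriers have the same kind of zero: the separated molecules; the level B3LYP-D3(BJ)/def2-SVP and the gas phase apply to every barrier here; two barriers that lie 1.0 kcal/mol or less apart count as too close to call; a free energy here means 298.15 K and an ideal gas at 1 atm for every molecule; the free energy, unlike the electronic energy, counts that two separate molecules give up free motion to reach one saddle point.

In electronic energy the barrier is 4.0 kcal/mol for the phenylthio member and 7.9 kcal/mol for the methyl member: the two lie 3.9 kcal/mol apart, and the phenylthio member has the lower barrier.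

In free energy, the phenylthio member has a barrier of 17.3 kcal/mol and the methyl member one of 20.5 kcal/mol: the phenylthio member has the lower barrier, by 3.2 kcal/mol.

Going from electronic energy to free energy, the barrier of the phenylthio member moves by +13.3 kcal/mol, that of the methyl member by +12.6 kcal/mol: the gap (the methyl member's barrier less the phenylthio member's) goes from +3.9 kcal/mol to +3.2 kcal/mol and so moves by 0.7 kcal/mol.

Taking the counted pairs of the class together, 84 pairs of 96 reactions, a barrier's move has a median size of 13.1 kcal/mol, a gap's move one of 0.3 kcal/mol, and eight of ten gaps move by no more than 0.7 kcal/mol; of the 57 pairs with a called gap in electronic energy the order is the same in free energy for 55, the other way round for none and too close to call for 2; this pair is among those counted.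

Where a further pair of the class comes in, the estimate of the gap in free energy is the gap in electronic energy, to within 0.7 kcal/mol in eight cases of ten; a single barrier is another matter: its median move, 13.1 kcal/mol, is at least twice the gap's, 0.3 kcal/mol; what is counted is what the change of the kind of energy does to a pair's gap, not the error of the harmonic treatment.

This pair's own move of the gap, 0.7 kcal/mol, lies within the 0.7 kcal/mol that covers eight cases of ten; the pair's order holds: the phenylthio member has the lower barrier in electronic energy and in free energy.

How often such an estimate holds was counted on some computed cases of the class; for further cases it may hold less often.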